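In `C[C:3](=[CH2:4])[C:6](c1cc(F)cc(F)c1)=[N+:9]=[N-:1]>>C[C:3]1=[C:6](c2cc(F)cc(F)c2)[N:9]=[N:1][CH2:4]1`, the one bond that has to be made is C4-N1, joining the methylene end of the alkene to the terminal nitrogen of the diazo group, and no bond has to be broken outright. The drawing also shifts a double bond: C4-C3 drops to a single bond, and C3-C6 rises to a double bond, while C6-N9 drops to a single bond. N9 and N1 stay bonded to each other, and their bond is drawn double on both sides.

As drawn, from left to right, this step is a 1,5-electrocyclisation of a vinyldiazo compound to a 3H-pyrazole.

The product is a five-membered ring containing two adjacent nitrogen atoms. C3 carries a methyl group, C6 carries an aryl ring with two fluorine atoms, and C4 has only its two hydrogens. These groups stand next to the reacting atoms, outside the new bond. The case therefore raises a set of open questions. How long is the forming bond at the transition state, and how far has it come? What has happened by then to the bonds around it? Do the charges on the two atoms that meet change along the way? Where between reactant and product does the transition state lie? Two questions of energy remain, and they are best taken once the geometry is settled: how high is the barrier, and where does the step end?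

The calculation locates a saddle point with a single imaginary frequency of 510i cm-1, and its geometry has C4-N1 measuring 2.20 Å at the transition state. The path closes with C4-N1 measuring 1.46 Å at the product end of the path. The bond orders are of Wiberg's kind, in the IAO basis and the charges are IAO charges, at B3LYP-D3(BJ)/def2-SVP. On that scale, C4-N1 has covered 38% of the way to its product bond order at the transition state, with a bond order of 0.42 for C4-N1. Beside it stand a bond order of 1.46 for C4-C3, a bond order of 1.32 for C3-C6 and a bond order of 2.12 for N9-N1.

Turning to the atoms that meet, the reactant end of the path has C4 with a charge of -0.31 e at the reactant end of the path and N1 with a charge of -0.11 e. The transition state has C4 with a charge of -0.34 e at the transition state and N1 with a charge of -0.08 e.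

On the position of the transition state, the saddle point is early, and along the path the bonds change in one stage.

Unless the sentence names something else, read every energy as electronic energy at B3LYP-D3(BJ)/def2-TZVP on geometries from B3LYP-D3(BJ)/def2-SVP in the gas phase and every barrier as measured from the reactant at its lowest located minimum. For the climb to the saddle point, the calculation gives a 24.2 kcal/mol barrier in electronic energy above the reactant at its lowest located minimum at B3LYP-D3(BJ)/def2-TZVP//B3LYP-D3(BJ)/def2-SVP in the gas phase. The end of the step is computed as a -9.7 kcal/mol reaction energy in electronic energy between the reactant and the product, each at its lowest located minimum at B3LYP-D3(BJ)/def2-TZVP//B3LYP-D3(BJ)/def2-SVP in the gas phase.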